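A student asks: what has to happen to the bonds when `O=[C:6]([N:5]=[N+:7]=[N-:3])[C:8]1(c2ccc(Br)cc2)CCC1>>[N:3]#[N:7].O=[C:6]=[N:5][C:8]1(c2ccc(Br)cc2)CCC1` is read from left to right?

As drawn, from left to right, this step is a Curtius rearrangement.

Take the bonds to be made and broken, one by one. C8-N5 forms, a new bond between two atoms that C6 separates in the reactant. C8-C6 breaks, which takes C6 off the carbon that carried it. N5-N7 breaks, which cuts the nitrogen chain in two.

The left side is one molecule, an acyl azide. Its carbonyl carbon C6 carries a double bond to oxygen, a single bond to C8 and a single bond to N5. The chain of three nitrogens, N5, N7 and N3, is drawn with double bonds, a formal positive charge on N7 and a formal negative charge on N3. The right side is two molecules. One is dinitrogen, made of N3 and N7 alone: N7-N3 rises to a triple bond, and both formal charges are gone. The other is an isocyanate, in which C6 stands between oxygen and N5 with a double bond to each: C6-N5 rises to a double bond. At C8 sit a para-bromophenyl group and two ring carbons, and no hydrogen. The ring has four members, all of them carbon.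

The two reaction energies told here are taken between the separate, relaxed molecules of the two sides, as the product side's energy less the reactant side's; everything here is at B3LYP-D3(BJ)/def2-SVP in the gas phase, the geometries and harmonic frequencies too; the class is one in which one molecule becomes two; free energies are for ideal gases at 298.15 K, each species at 1 atm. This step's reaction energy: -43.4 kcal/mol in electronic energy, -56.9 kcal/mol in free energy; the correction is -13.5 kcal/mol. By itself the entropy term is -11.8 kcal/mol: each of the two products has translation and rotation of its own, where the one reactant had a single share; the remaining -1.7 kcal/mol of the correction comes from zero-point energy and thermal enthalpy. Over all 8,144 computed steps in which one molecule becomes two, whatever their class, none larger than 24 non-hydrogen atoms, the median of the corrections is -15.1 kcal/mol and four in five fall between -17.1 kcal/mol and -13.3 kcal/mol; for a step whose class is not counted, that gives: electronic reaction energy less 15.1 kcal/mol, margin 2.0 kcal/mol. That margin comes from the steps counted, most of which lose a small molecule, and does not hold for every class: many steps that split a molecule take off about 18 kcal/mol. Set apart as this class, 224 counted steps show a median correction of -12.7 kcal/mol, with -13.3 kcal/mol to -12.0 kcal/mol for four in five; this step lies under that range. The class's rule gives a further step's reaction energy in free energy as its electronic reaction energy less 12.7 kcal/mol, give or take 0.7 kcal/mol, that range's farthest reach from its median; both margins are on the correction between the two kinds of energy, neither on the level's own error. Here the rule by the count of molecules yields -58.5 kcal/mol and the calculation -56.9 kcal/mol: a gap of 1.6 kcal/mol, inside that rule's margin of 2.0 kcal/mol. The class's rule yields -43.4 kcal/mol less 12.7 kcal/mol, that is -56.1 kcal/mol, and leaves 0.8 kcal/mol to the computed -56.9 kcal/mol: outside the class's margin of 0.7 kcal/mol; on this step the class's rule is the closer of the two. B3LYP-D3(BJ)/def2-SVP puts this step's electronic reaction energy too high: on the same geometries ωB97M-V/def2-TZVP gives -53.1 kcal/mol.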